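`C/[C:3]([N:9]=[CH2:4])=[C:7](\C)N`

Look at the ring of atoms in which the bonds change: C3, N9, C4 and C7. At the saddle point these four reacting atoms close a ring of four atoms. Let us see how they get there.

The starting molecule is `C/[C:3]([N:9]=[CH2:4])=[C:7](\C)N`. Follow the chain with me. C4 is a methylene end, doubly bonded to N9. N9 is singly bonded to C3, and C3 is doubly bonded to C7. C3 carries a methyl group; C7 carries a methyl group and an amino group. The product is `C[C:3]1=[N:9][CH2:4][C:7]1(C)N`. What has to happen between the two drawings? The two ends of the chain meet, and C7-C4 forms. Inside the chain, C3-C7 drops to a single bond, C3-N9 rises to a double bond, and C4-N9 drops to a single bond. One new bond, three bonds that change their order, and none that breaks.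

Now you want an energy, so you need a convention. Here it is: the level is B3LYP-D3(BJ)/def2-SVP in the gas phase and the energies are given in electronic energy, unless something else is named; a barrier is counted from the minimum at the reactant end of the path. The saddle point and the minima on both sides of it were optimised at that level, and every other level enters as a single point on those same structures.

That leaves two questions open. By how much does the barrier move when you go from the level of the geometries to each of the others? And how high is it at each of them?

Take the shifts one level at a time. What happens when only the dispersion term is left off the name? Set against B3LYP-D3(BJ)/def2-SVP, B3LYP/def2-SVP//B3LYP-D3(BJ)/def2-SVP moves the barrier, counted from the minimum at the reactant end of the path, by 0.3 kcal/mol, which counts as about the same, both in electronic energy in the gas phase. Next comes a level that differs in both parts of its name: set against B3LYP-D3(BJ)/def2-SVP, M06-2X/def2-TZVP//B3LYP-D3(BJ)/def2-SVP raises the barrier, counted from the minimum at the reactant end of the path, by 3.1 kcal/mol, both in electronic energy in the gas phase. And the last one on our list? Set against B3LYP-D3(BJ)/def2-SVP, ωB97M-V/def2-TZVP//B3LYP-D3(BJ)/def2-SVP raises the barrier, counted from the minimum at the reactant end of the path, by 1.4 kcal/mol, both in electronic energy in the gas phase.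

With the shifts in hand, you can take the heights themselves, in the same order of levels: with the saddle point and the minima on both sides kept as optimised at B3LYP-D3(BJ)/def2-SVP, the barrier in electronic energy above the minimum at the reactant end of the path in the gas phase comes to 42.3 kcal/mol at B3LYP-D3(BJ)/def2-SVP, 42.6 kcal/mol at B3LYP/def2-SVP, 45.4 kcal/mol at M06-2X/def2-TZVP and 43.7 kcal/mol at ωB97M-V/def2-TZVP.

One thing remains: where does the product end of the path lie against the reactant end? For the level of the geometries, the calculation finds a 3.3 kcal/mol reaction energy in electronic energy between the minima at the two ends of the path at B3LYP-D3(BJ)/def2-SVP in the gas phase. The single point next in our order comes out as a 3.2 kcal/mol reaction energy in electronic energy between the minima at the two ends of the path at B3LYP/def2-SVP//B3LYP-D3(BJ)/def2-SVP in the gas phase. Going on, you meet a 1.0 kcal/mol reaction energy in electronic energy between the minima at the two ends of the path at M06-2X/def2-TZVP//B3LYP-D3(BJ)/def2-SVP in the gas phase. Watch the sign at the end of the list, where the result is a -1.6 kcal/mol reaction energy in electronic energy between the minima at the two ends of the path at ωB97M-V/def2-TZVP//B3LYP-D3(BJ)/def2-SVP in the gas phase.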